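`CC(C)/[CH:6]=[S+:4]/[O-:3].c1coc([CH:1]=[CH2:2])c1`

Start with what sits on the reacting atoms: an isopropyl group on C6, a furan ring on C1, and only hydrogens on C2. Here is the step as drawn: `CC(C)/[CH:6]=[S+:4]/[O-:3].c1coc([CH:1]=[CH2:2])c1>>CC(C)[C@@H:6]1[S:4][O:3][C@@H:1](c2ccco2)[CH2:2]1`. The step drawn here, read from left to right, is a 1,3-dipolar cycloaddition of a sulfine (a thiocarbonyl oxide) to an alkene.

Which bonds must change? C6-C2 forms and O3-C1 forms, so two new bonds appear, and C2-C1 and C6-S4 each drop to a single bond. The product holds a five-membered ring.

How high should the climb be? The forecaster reasoned that the furan ring would push electron density onto C2. It thought the isopropyl group would lower the barrier slightly by donating into the dipole. The forecaster judged the dipole reluctant but workable, and it expected a barrier to match. And the whole step? The forecaster reasoned that two sigma bonds would replace a carbon-carbon pi bond and the delocalised pi system of the sulfine. It thought that the weak sulfur-oxygen bond and the lost conjugation of the vinyl group with the furan would take back part of that gain. The step should still run downhill.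

Energies are given in electronic energy at ωB97M-V/def2-TZVP//B3LYP-D3(BJ)/def2-SVP in the gas phase, unless something else is named, and a barrier is counted from the separated molecules. The path computed for this step runs through the exo saddle point, though the endo one is lower in energy. For the saddle point, the calculation finds a barrier in electronic energy above the separated molecules at ωB97M-V/def2-TZVP//B3LYP-D3(BJ)/def2-SVP in the gas phase that comes to 17.4 kcal/mol. On the height of that climb, the blind forecast of 17.0 kcal/mol for the barrier in electronic energy above the separated molecules at ωB97M-V/def2-TZVP//B3LYP-D3(BJ)/def2-SVP in the gas phase was 0.4 kcal/mol too low, which counts as a hit.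

What happens as you change the kind of energy? With zero-point energy you reach a barrier in electronic energy with zero-point energy above the separated molecules at ωB97M-V/def2-TZVP//B3LYP-D3(BJ)/def2-SVP in the gas phase that comes to 18.7 kcal/mol. Enthalpy brings you to a barrier in enthalpy above the separated molecules at ωB97M-V/def2-TZVP//B3LYP-D3(BJ)/def2-SVP in the gas phase that comes to 18.2 kcal/mol. Free energy comes in with a barrier in free energy (harmonic, 1 atm) above the separated molecules at ωB97M-V/def2-TZVP//B3LYP-D3(BJ)/def2-SVP in the gas phase that comes to 31.4 kcal/mol. Change the standard state and you have a barrier in free energy (harmonic, 1 M) above the separated molecules at ωB97M-V/def2-TZVP//B3LYP-D3(BJ)/def2-SVP in the gas phase that comes to 29.5 kcal/mol.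

The treatment of low modes after Grimme places each vibration's entropy between that of a harmonic oscillator and that of a free rotor, closer to the rotor the softer the vibration, and leaves zero-point energy and enthalpy harmonic. That treatment gives a barrier in free energy (low modes after Grimme, 1 atm) above the separated molecules at ωB97M-V/def2-TZVP//B3LYP-D3(BJ)/def2-SVP in the gas phase that comes to 32.5 kcal/mol. At the other standard state you see a barrier in free energy (low modes after Grimme, 1 M) above the separated molecules at ωB97M-V/def2-TZVP//B3LYP-D3(BJ)/def2-SVP in the gas phase that comes to 30.6 kcal/mol.

Now keep the geometries and change the level. With the saddle point and the minima on both sides kept as optimised at B3LYP-D3(BJ)/def2-SVP, the barrier in electronic energy above the separated molecules in the gas phase comes to 5.5 kcal/mol at B3LYP-D3(BJ)/def2-SVP, 13.0 kcal/mol at B3LYP-D3(BJ)/def2-TZVP, 13.3 kcal/mol at ωB97X-D/6-311+G(d,p), 11.2 kcal/mol at ωB97X-D/def2-SVP and 17.4 kcal/mol at ωB97M-V/def2-TZVP. And each against the geometry's own level? Set against B3LYP-D3(BJ)/def2-SVP, ωB97X-D/def2-SVP//B3LYP-D3(BJ)/def2-SVP raises the barrier, counted from the separated molecules, by 5.7 kcal/mol, both in electronic energy in the gas phase. Next, set against B3LYP-D3(BJ)/def2-SVP, B3LYP-D3(BJ)/def2-TZVP//B3LYP-D3(BJ)/def2-SVP raises the barrier, counted from the separated molecules, by 7.5 kcal/mol, both in electronic energy in the gas phase. Then, set against B3LYP-D3(BJ)/def2-SVP, ωB97X-D/6-311+G(d,p)//B3LYP-D3(BJ)/def2-SVP raises the barrier, counted from the separated molecules, by 7.8 kcal/mol, both in electronic energy in the gas phase.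

What does a continuum around the molecules do? Going from the gas phase to a conductor-like polarizable continuum model of acetonitrile at B3LYP-D3(BJ)/def2-SVP, in electronic energy, raises the barrier, counted from the separated molecules, by 1.2 kcal/mol. Next, going from the gas phase to the SMD (solvation model based on density) continuum model of acetonitrile at B3LYP-D3(BJ)/def2-SVP, in electronic energy, raises the barrier, counted from the separated molecules, by 1.1 kcal/mol. Then, going from the gas phase to a conductor-like polarizable continuum model of toluene at B3LYP-D3(BJ)/def2-SVP, in electronic energy, moves the barrier, counted from the separated molecules, by 0.7 kcal/mol, which counts as about the same. Finally, going from the gas phase to the SMD (solvation model based on density) continuum model of toluene at B3LYP-D3(BJ)/def2-SVP, in electronic energy, raises the barrier, counted from the separated molecules, by 1.1 kcal/mol.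

Where does the step lead? The path ends on a -24.6 kcal/mol reaction energy in electronic energy between the minima at the two ends of the path at ωB97M-V/def2-TZVP//B3LYP-D3(BJ)/def2-SVP in the gas phase. Its ends also show a -29.2 kcal/mol reaction energy in electronic energy between the minima at the two ends of the path at B3LYP-D3(BJ)/def2-SVP in the gas phase. The separate molecules give a -33.3 kcal/mol reaction energy in electronic energy between the separate, relaxed molecules of the two sides at ωB97M-V/def2-TZVP//B3LYP-D3(BJ)/def2-SVP in the gas phase. The blind forecast of -30.0 kcal/mol for the reaction energy in electronic energy between the separate, relaxed molecules of the two sides at ωB97M-V/def2-TZVP//B3LYP-D3(BJ)/def2-SVP in the gas phase was 3.3 kcal/mol too high.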